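The forecaster pictured a ring of five atoms on seeing `Cc1ccc([C@@H:1]([C:8]#[CH:6])[O:5][S:3]C)cc1>>Cc1ccc([CH:1]=[C:8]=[CH:6][S@@:3](C)=[O:5])cc1`, with C1, O5, S3, C6 and C8 all taking part in one shift.

The step drawn here, read from left to right, is a [2,3]-sigmatropic rearrangement of a propargylic sulfenate to an allenyl sulfoxide.

Reading the drawing for myself: C1 carries the methyl-substituted aryl ring, the alkyne and O5, and O5 is joined to S3, which holds a methyl group. C6 is the alkyne end and bears a hydrogen, and C8 links it to C1. C6-S3 forms and C1-O5 breaks. On the right-hand side, C8-C1 rises to a double bond, O5-S3 rises to a double bond, and C6-C8 is drawn double where it was drawn triple. That leaves an allene with the sulfoxide on C6.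

The forecaster reasoned that the exchange of bonds should pay strongly. A weak sulfur-oxygen single bond and a carbon-oxygen single bond would give way to a carbon-sulfur bond and a strongly polarized sulfur-oxygen bond of sulfoxide type. The forecaster argued that the aryl ring on C1 should delocalize the partial positive character expected there as C1-O5 loosened. The forecaster concluded that the step should be easy. The forecaster thought that a large sulfur atom would keep the forming C6-S3 bond long at the transition state. The forecaster expected an early transition state because the step should be strongly exothermic. C1-O5 would be moderately stretched at that point, and C6-S3 would be long. From all this the forecaster guessed a figure for the barrier and one for each of the two bonds.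

Now the calculation. The saddle point has a single imaginary frequency of 230i cm-1, and the path has a single stage.

Take the new bond. The product structure has C6-S3 at 1.85 Å at the product end of the path, and the calculation places C6-S3 at 2.55 Å at the transition state. The forecast of 2.40 Å for C6-S3 was 0.15 Å too short, which counts as a hit.

The bond being broken starts as C1-O5 at 1.45 Å at the reactant end of the path and stands as C1-O5 at 1.94 Å at the transition state. The forecast of 2.05 Å for C1-O5 was 0.11 Å too long, which counts as a hit.

Energies next. The setting, unless another is named: electronic energy, ωB97M-V/def2-TZVP//B3LYP-D3(BJ)/def2-SVP, the gas phase, with a barrier measured from the minimum at the reactant end of the path. End to end, the path has a -5.0 kcal/mol reaction energy in electronic energy between the minima at the two ends of the path at ωB97M-V/def2-TZVP//B3LYP-D3(BJ)/def2-SVP in the gas phase. For the climb, the calculation gives a barrier that comes to 22.4 kcal/mol in electronic energy above the minimum at the reactant end of the path at ωB97M-V/def2-TZVP//B3LYP-D3(BJ)/def2-SVP in the gas phase. The blind forecast of 17.0 kcal/mol for the barrier in electronic energy above the minimum at the reactant end of the path at ωB97M-V/def2-TZVP//B3LYP-D3(BJ)/def2-SVP in the gas phase was 5.4 kcal/mol too low.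

Now how far the bonds have come. Bond orders are Wiberg bond orders in the IAO basis and charges are IAO charges, at B3LYP-D3(BJ)/def2-SVP. The optimised structure has C6-S3 with a bond order of 0.26 at the transition state and C1-O5 with a bond order of 0.44. Along the chain and at sulfur stand C8-C1 with a bond order of 1.31, O5-S3 with a bond order of 1.13 and C6-C8 with a bond order of 2.52. On the oxygen, the charge runs from O5 with a charge of -0.50 e at the reactant end of the path to O5 with a charge of -0.65 e at the transition state. On the sulfur, it runs from S3 with a charge of 0.33 e at the reactant end of the path to S3 with a charge of 0.61 e at the transition state. C6-S3 has covered 32% of the way to its product bond order, and C1-O5 has covered 53% of the way to its product bond order. At the transition state, C1-O5 is further along than C6-S3. On average the two forming and breaking bonds stand at 42% of their change in bond order at the transition state, with a synchronicity of 0.75 at the transition state. The blind forecast that the transition state would be early does not hold: the saddle point is central.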